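`O=[C:3](O)[CH2:8]C[C:6](=O)[NH2:1]`

Notes to self on the bonds: C8-C6 forms and C3-N1 forms, while C8-C3 breaks and C6-N1 breaks. The whole step is `O=[C:3](O)[CH2:8]C[C:6](=O)[NH2:1]>>O=[C:6]1C[CH2:8]1.O=[C:3](O)[NH2:1]`.

Reading the reactant `O=[C:3](O)[CH2:8]C[C:6](=O)[NH2:1]`: C3 is the acid carbon and it is bonded to the methylene C8. One further methylene links C8 to the amide carbon C6, and C6 carries the amino nitrogen N1. The four labelled atoms swap partners. C8 gives up the acid carbon and takes the amide carbon. N1 gives up the amide carbon and takes the acid carbon. C8, the unlabelled methylene and C6 then make a ring of three carbons with the carbonyl oxygen still on C6, which is `O=[C:6]1C[CH2:8]1`. The other fragment is C3 with its two oxygens and the amino group, `[NH2:1][C:3](=O)O`. At the saddle point the reacting atoms C8, C6, N1 and C3 form a ring of four atoms.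

The saddle point and the minima on both sides of it were optimised at B3LYP-D3(BJ)/def2-SVP in the gas phase. Every other level below is a single point on those same structures.

Questions to keep open. How high is the barrier for this four-atom exchange? What do the other two levels make of it? How much of the number belongs to the dispersion term?

Convention for everything below: unless something else is named, an energy here is an electronic energy at B3LYP-D3(BJ)/def2-SVP in the gas phase, and a barrier is counted from the minimum at the reactant end of the path.

Barriers, going through the levels by name: keeping the structures of the saddle point and of the minima on both sides as B3LYP-D3(BJ)/def2-SVP gave them, the barrier in electronic energy above the minimum at the reactant end of the path in the gas phase is 97.0 kcal/mol at B3LYP-D3(BJ)/def2-SVP, 97.8 kcal/mol at B3LYP/def2-SVP and 98.7 kcal/mol at ωB97M-V/def2-TZVP.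

Reaction energies next, in the same order of levels. For the geometry's own level the calculation gives a reaction energy of 45.6 kcal/mol in electronic energy between the minima at the two ends of the path at B3LYP-D3(BJ)/def2-SVP in the gas phase. With the dispersion term left off it gives a reaction energy of 43.7 kcal/mol in electronic energy between the minima at the two ends of the path at B3LYP/def2-SVP//B3LYP-D3(BJ)/def2-SVP in the gas phase. The third level gives a reaction energy of 45.1 kcal/mol in electronic energy between the minima at the two ends of the path at ωB97M-V/def2-TZVP//B3LYP-D3(BJ)/def2-SVP in the gas phase.

Now the shifts of the barrier against the geometry's own level. On the dispersion term, the calculation finds that at B3LYP-D3(BJ)/def2-SVP, in electronic energy, the D3(BJ) dispersion term moves the barrier, counted from the minimum at the reactant end of the path, by 0.8 kcal/mol, which counts as about the same. For the third level, set against B3LYP-D3(BJ)/def2-SVP, ωB97M-V/def2-TZVP//B3LYP-D3(BJ)/def2-SVP raises the barrier, counted from the minimum at the reactant end of the path, by 1.7 kcal/mol, both in electronic energy in the gas phase.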